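I start with what the forecaster had. It could see the structures and the bonds that change. It could see the level and the medium too. It could see no number from the calculation. I sit down in the same chair and read the drawing.

The step as drawn is `C=CC[N+:5](=[CH2:8])[O-:4].C[Si](C)(C)[C:3]#[CH:7]>>C=CC[N:5]1[CH2:8][C:3]([Si](C)(C)C)=[CH:7][O:4]1`.

The step drawn here, read from left to right, is a 1,3-dipolar cycloaddition of a nitrone to an alkyne.

Partner A is `C=CC[N+:5](=[CH2:8])[O-:4]`, which bears O4, N5 and C8, and partner B is `[CH:7]#[C:3][Si](C)(C)C`, which bears C3 and C7.

I go through the atoms one by one. C8 is a methylene end, double-bonded to N5. N5 bears a positive formal charge and O4 a negative one. N5 also carries the allyl group. On the other side, C3 bears the trimethylsilyl group and C7 bears the hydrogen. C3 and C7 are joined by a triple bond on the left and a double bond on the right. Two bonds form: C8-C3 and O4-C7. C8-N5 drops to a single bond. The product holds a five-membered ring of O4, N5, C8, C3 and C7. That settles the connectivity, so I move on to the reasoning.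

The forecaster reasoned that the climb would pay for the lost alkyne pi bond and the lost nitrone conjugation. It expected the two growing bonds to pay back part of that. It thought the silyl group on C3 would add cost at the spot where C8 arrives. The forecaster concluded that this cost would push the barrier up.

Then the shape. The forecaster judged the carbon-carbon contact to be the stronger interaction. It expected C8-C3 to be the shorter of the two contacts at the transition state. The forecaster reasoned that both contacts would stay far from their product lengths. It expected the alkyne to be only beginning to bend. The forecaster concluded that the transition state would be early.

Now I open the calculation, one contact at a time. The optimised structure has C8-C3 measuring 2.24 Å at the transition state.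

The forecast of 2.22 Å for C8-C3 turned out 0.02 Å too short, which counts as a hit.

The finished ring has C8-C3 measuring 1.52 Å at the product end of the path.

I go to the oxygen end. The saddle point has O4-C7 measuring 2.04 Å at the transition state.

The forecast of 2.32 Å for O4-C7 turned out 0.28 Å too long. The guess that C8-C3 would be the shorter contact at the transition state did not hold: O4-C7 is the shorter.

The finished ring has O4-C7 measuring 1.36 Å at the product end of the path.

I turn from lengths to electrons. Charges are IAO charges and bond orders are Wiberg bond orders in the IAO basis, at B3LYP-D3(BJ)/def2-SVP. The saddle point carries a C8-C3 bond order of 0.33 at the transition state and an O4-C7 bond order of 0.35. I convert those to progress. C8-C3 stands at 33% of its change in bond order, and O4-C7 stands at 32% of its change in bond order. On average the two forming bonds stand at 32% of their change in bond order.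

The blind forecast that the transition state would be early holds: this is an early transition state.

What about the two new bonds relative to each other? C8-C3 and O4-C7 are about equally far along at the transition state. I also note a synchronicity of 0.99 at the transition state. Along the path the bonds change in one stage, and along the path C8-C3 and O4-C7 change together. The bonds around them come next. At the saddle point I read a C8-N5 bond order of 1.41 at the transition state, a C3-C7 bond order of 2.49 and an N5-O4 bond order of 1.21.

Now the frontier orbitals. I write down the HOMO of partner A at -6.1 eV at B3LYP-D3(BJ)/def2-SVP and the LUMO of partner A at -0.7 eV at B3LYP-D3(BJ)/def2-SVP. Beside them go the HOMO of partner B at -7.5 eV at B3LYP-D3(BJ)/def2-SVP and the LUMO of partner B at 0.5 eV at B3LYP-D3(BJ)/def2-SVP. The gap from the HOMO of partner A to the LUMO of partner B at B3LYP-D3(BJ)/def2-SVP, 6.5 eV, is smaller than the gap from the HOMO of partner B to the LUMO of partner A at B3LYP-D3(BJ)/def2-SVP, 6.8 eV. Which way does charge go? Partner A has given up 0.04 e of charge at the transition state, and partner B has taken up 0.04 e of charge at the transition state.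

Energies are all that remain. Unless the sentence names something else, read every energy as electronic energy at ωB97M-V/def2-TZVP on geometries from B3LYP-D3(BJ)/def2-SVP in the gas phase and every barrier as measured from the separated molecules. I take the overall step before the climb, and it comes with a -46.4 kcal/mol reaction energy at ωB97M-V/def2-TZVP//B3LYP-D3(BJ)/def2-SVP in the gas phase, in electronic energy, between the separate, relaxed molecules of the two sides.

What does it cost to bend the partners into shape? The electronic distortion energy of partner B at B3LYP-D3(BJ)/def2-SVP in the gas phase, 8.1 kcal/mol, is smaller than that of partner A, 13.2 kcal/mol. Once bent, they meet, and the calculation gives an electronic interaction energy of -16.2 kcal/mol between the two distorted partners at the transition state at B3LYP-D3(BJ)/def2-SVP in the gas phase. The 13.2 kcal/mol of electronic energy to distort partner A, the 8.1 kcal/mol of electronic energy to distort partner B and the electronic interaction energy of -16.2 kcal/mol between them add up to the barrier of 5.1 kcal/mol in electronic energy above the separated molecules at B3LYP-D3(BJ)/def2-SVP in the gas phase.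

One number is left, and I take it last. The climb comes out as a 10.0 kcal/mol barrier at ωB97M-V/def2-TZVP//B3LYP-D3(BJ)/def2-SVP in the gas phase, in electronic energy, above the separated molecules.

The blind forecast of 19.0 kcal/mol for the barrier in electronic energy above the separated molecules at ωB97M-V/def2-TZVP//B3LYP-D3(BJ)/def2-SVP in the gas phase turned out 9.0 kcal/mol too high.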